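The question is how high the barrier of this step stands and what that number means. The step as drawn is `C[Si](C)(C)[C:9]#[N+:2][O-:5].CC(=O)[C:6]#[CH:1]>>CC(=O)[c:6]1[o:5][n:2][c:9]([Si](C)(C)C)[cH:1]1`. A trimethylsilyl group sits on C9, the carbon of the nitrile oxide, and that carbon is joined to N2, which carries O5. An acetyl group sits on C6, the inner carbon of the alkyne, while C1 is the terminal alkyne carbon and bears a hydrogen. C9-C1 forms and O5-C6 forms. The drawn product carries a five-membered ring.

The step drawn here, read from left to right, is a 1,3-dipolar cycloaddition of a nitrile oxide to an alkyne.

The forecaster reasoned that both new bonds would form at once. It thought the cost would lie in bending the two linear partners and partly breaking the triple bonds. The silyl group was expected to raise the barrier a little. The forecaster reasoned that the acetyl group would lower the empty orbital of the alkyne and make it a good partner for the nitrile oxide carbon. The forecaster argued that two triple bonds giving way to a ring with two new sigma bonds would carry the step downhill. It reasoned that conjugation of the acetyl group with the ring would add some stability.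

What follows is electronic energy at ωB97M-V/def2-TZVP on geometries from B3LYP-D3(BJ)/def2-SVP in the gas phase wherever nothing else is named, with each barrier counted from the complex of the two partners. The calculation gives a 24.1 kcal/mol barrier in electronic energy above the complex of the two partners at ωB97M-V/def2-TZVP//B3LYP-D3(BJ)/def2-SVP in the gas phase. The blind forecast of 12.0 kcal/mol for the barrier in electronic energy above the complex of the two partners at ωB97M-V/def2-TZVP//B3LYP-D3(BJ)/def2-SVP in the gas phase came out 12.1 kcal/mol too low.

The next kind of energy brings a 23.5 kcal/mol barrier in electronic energy with zero-point energy above the complex of the two partners at ωB97M-V/def2-TZVP//B3LYP-D3(BJ)/def2-SVP in the gas phase. Enthalpy then gives a 22.8 kcal/mol barrier in enthalpy above the complex of the two partners at ωB97M-V/def2-TZVP//B3LYP-D3(BJ)/def2-SVP in the gas phase. Free energy comes out as a 24.2 kcal/mol barrier in free energy (harmonic, 1 atm) above the complex of the two partners at ωB97M-V/def2-TZVP//B3LYP-D3(BJ)/def2-SVP in the gas phase. The treatment of low modes after Grimme places the entropy of each vibration between that of a harmonic oscillator and that of a free rotor, the softer the vibration the closer to the rotor, while zero-point energy and enthalpy stay harmonic. This treatment gives a 24.0 kcal/mol barrier in free energy (low modes after Grimme, 1 atm) above the complex of the two partners at ωB97M-V/def2-TZVP//B3LYP-D3(BJ)/def2-SVP in the gas phase. Under the other standard state stand a 24.2 kcal/mol barrier in free energy (harmonic, 1 M) above the complex of the two partners at ωB97M-V/def2-TZVP//B3LYP-D3(BJ)/def2-SVP in the gas phase and a 24.0 kcal/mol barrier in free energy (low modes after Grimme, 1 M) above the complex of the two partners at ωB97M-V/def2-TZVP//B3LYP-D3(BJ)/def2-SVP in the gas phase.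

The geometries can stay while the method changes. With the saddle point and the minima on both sides kept as optimised at B3LYP-D3(BJ)/def2-SVP, the barrier in electronic energy above the complex of the two partners in the gas phase comes to 21.9 kcal/mol at B3LYP-D3(BJ)/def2-SVP, 21.5 kcal/mol at B3LYP-D3(BJ)/def2-TZVP, 20.0 kcal/mol at PBE0-D3(BJ)/def2-TZVP, 24.9 kcal/mol at ωB97X-D/def2-TZVP and 24.1 kcal/mol at ωB97M-V/def2-TZVP. For the basis set, set against B3LYP-D3(BJ)/def2-SVP, B3LYP-D3(BJ)/def2-TZVP//B3LYP-D3(BJ)/def2-SVP moves the barrier, counted from the complex of the two partners, by 0.4 kcal/mol, which counts as about the same, both in electronic energy in the gas phase. For the functional, set against B3LYP-D3(BJ)/def2-SVP, PBE0-D3(BJ)/def2-TZVP//B3LYP-D3(BJ)/def2-SVP lowers the barrier, counted from the complex of the two partners, by 1.9 kcal/mol, both in electronic energy in the gas phase. In the same comparison, set against B3LYP-D3(BJ)/def2-SVP, ωB97X-D/def2-TZVP//B3LYP-D3(BJ)/def2-SVP raises the barrier, counted from the complex of the two partners, by 3.0 kcal/mol, both in electronic energy in the gas phase.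

With continuum solvent, the last variation, going from the gas phase to the SMD (solvation model based on density) continuum model of toluene at B3LYP-D3(BJ)/def2-SVP, in electronic energy, lowers the barrier, counted from the complex of the two partners, by 1.6 kcal/mol. Going from the gas phase to a conductor-like polarizable continuum model of acetonitrile at B3LYP-D3(BJ)/def2-SVP, in electronic energy, lowers the barrier, counted from the complex of the two partners, by 2.1 kcal/mol, and going from the gas phase to the SMD (solvation model based on density) continuum model of acetonitrile at B3LYP-D3(BJ)/def2-SVP, in electronic energy, lowers the barrier, counted from the complex of the two partners, by 2.6 kcal/mol.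

The step shows a -61.0 kcal/mol reaction energy in electronic energy between the minima at the two ends of the path at B3LYP-D3(BJ)/def2-SVP in the gas phase. It also shows a -65.3 kcal/mol reaction energy in electronic energy between the minima at the two ends of the path at ωB97M-V/def2-TZVP//B3LYP-D3(BJ)/def2-SVP in the gas phase. The blind forecast of -65.0 kcal/mol for the reaction energy in electronic energy between the minima at the two ends of the path at ωB97M-V/def2-TZVP//B3LYP-D3(BJ)/def2-SVP in the gas phase came out 0.3 kcal/mol too high, which counts as a hit.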